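A: `O=C1C[C@H:9]([CH3:11])[O:10]1>>O=C1C[C-:9]=[O+:10]1.[CH4:11]` is the first reaction and `C/[C:3]([CH:7]=O)=[C:5](\O)[C:6]#N>>C[C:3]#[C:5]O.N#[C:6][CH:7]=O` is the second. A four-membered lactone that expels methane, and a cyano-substituted enol aldehyde that splits into an alkynol and formyl cyanide: how close do their two barriers lie in electronic energy, how wide is the gap in free energy, and which of the two stands higher there?
B: Start with the lactone ring and say what sits on C9.
A: The reactant `O=C1C[C@H:9]([CH3:11])[O:10]1` is a ring of four atoms: the carbonyl carbon, a methylene carbon, C9 and the ring oxygen O10, which is bonded back to the carbonyl carbon. C9 carries two groups outside the ring, the hydrogen H9 and the methyl carbon C11.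
B: Then name the bonds at C9 that change.
A: C9-H9 breaks and C11-C9 breaks, and C11-H9 forms. The methyl group takes the hydrogen of its own neighbour along and departs as methane, `[CH4:11]`. C9-O10 rises to a double bond.
B: The ring fragment keeps its carbonyl group, then.
A: Yes. In `O=C1C[C-:9]=[O+:10]1` the ring still counts four atoms, and the carbonyl group and the methylene group are untouched. C9 now has two neighbours and is drawn with a negative formal charge, O10 with a positive one. At the saddle point C9, C11 and H9 form a ring of three atoms, and the bond from C9 to O10 lies outside it.
B: Now the alkene, with the groups on C3 and C5.
A: `C/[C:3]([CH:7]=O)=[C:5](\O)[C:6]#N` is an open chain around the double bond from C3 to C5. C3 bears a methyl group and the formyl carbon C7; C5 bears a hydroxyl group and the cyano carbon C6. The formyl group and the cyano group stand on neighbouring carbons of the double bond.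
B: Say which of the bonds to C6 and C7 go.
A: C3-C7 breaks and C5-C6 breaks, and C7-C6 forms. The two substituents join carbon to carbon and depart as formyl cyanide, `N#[C:6][CH:7]=O`. What remains is `C[C:3]#[C:5]O`, where the bond from C3 to C5 is drawn triple, with the methyl group at one end and the hydroxyl group at the other. At the saddle point C3, C5, C6 and C7 form a ring of four atoms.
B: Set the two drawings against each other, methyl groups and departing fragments included.
A: Alike: each starts from a single molecule with a carbonyl group and a methyl group, in each two bonds break and one forms, and each ends in two molecules. Unlike: the lactone is cyclic and its fragment stays cyclic, while the enol aldehyde is a chain and gives two chains. The lactone's ring fragment is drawn with formal charges, the alkynol and formyl cyanide with none. Nitrogen occurs in the second reaction alone. The methyl group departs in the first reaction and stays on its carbon in the second. The ring at the saddle point counts three atoms in the first reaction and four in the second.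
B: The hydrogen on the ring carbon next to the oxygen is the point I want stated.
A: Reading the changing bonds off both drawings, one or more of the bonds that form or break in the first reaction end at a hydrogen atom, in the second reaction none does; both start from one molecule and end as more than one. Each barrier is counted from the minimum at the reactant end of the path; all stand at ωB97M-V/def2-TZVP on geometries from B3LYP-D3(BJ)/def2-SVP in the gas phase. A frequency calculation at B3LYP-D3(BJ)/def2-SVP gives the zero-point and thermal terms; the temperature is 298.15 K. The barrier of the first reaction, kind by kind, in kcal/mol: 96.5 (electronic energy), 90.9 (with zero-point energy), 91.4 (enthalpy), 90.2 (free energy, harmonic, 1 atm), 90.2 (free energy, low modes after Grimme, 1 M). From electronic energy to free energy, the second reaction's barrier in kcal/mol reads 95.7 (electronic energy), 92.6 (zero-point energy added), 92.8 (enthalpy), 92.8 (free energy, harmonic, 1 atm), 92.5 (free energy, low modes after Grimme, 1 M). From 1 atm to 1 M neither free-energy barrier moves: in each reaction one species becomes one saddle point. The low modes' treatment after Grimme moves the first reaction's barrier by about +0.1 and the second's by about -0.3 kcal/mol in the last step, apart from the standard state.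
B: Place the hydrogen's move to the methyl group among other transfers from carbon to carbon.
A: For the lactone, where H9 passes from C9 to C11, the first reaction's zero-point step, -5.6 kcal/mol, lies below the first tenth of the 830 reactions from one molecule, where a hydrogen goes from carbon to carbon: median -3.7, first and last tenth -5.2 and -2.7 kcal/mol. In the enol aldehyde the four reacting atoms are all carbons, and the second reaction's zero-point step, -3.1 kcal/mol, lies between the first and the last tenth of the 2,894 reactions from one molecule with no hydrogen among the atoms whose bonds form or break, whose changing bonds close a ring of four: median -1.9, first and last tenth -3.3 and -0.8 kcal/mol.
B: Put the expulsion of methane beside the departure of formyl cyanide.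
A: Side by side, adding zero-point energy moves the first reaction's barrier by -5.6 and the second reaction's by -3.1 kcal/mol: the first reaction's step is the lower by 2.5 kcal/mol.
B: Count the bonds to hydrogen in each reactant, group by group.
A: Six in the lactone: three in the methyl group, two in the methylene group and the one on C9. Five in the enol aldehyde: three in the methyl group, one in the formyl group, one in the hydroxyl group. Counted in the calculation, above 2,500 cm-1 the first reaction has six modes in the reactant and five at the saddle point, the second five and five; in both the first count equals the number of bonds to hydrogen atoms.
B: C9-H9 is the one bond to hydrogen that breaks.
A: For the stretches of the bonds to hydrogen and for the rest, of the two zero-point steps the modes above 2,500 cm-1 give -4.2 in the first reaction and -0.3 kcal/mol in the second, 3.9 kcal/mol apart, the lower in the first reaction; all other modes together give -1.4 in the first and -2.8 kcal/mol in the second. Hydrogen is among the lactone's reacting atoms, and the zero-point step is the lower where a hydrogen is among the atoms whose bonds form or break, as in 78 of 100 pairs of this kind. The modes above 2,500 cm-1 are the stretches of the bonds to hydrogen; in the first reaction the one such bond that breaks has no stretch of that kind at the saddle point: it has become the motion over the barrier, which carries no zero-point energy: so the first reaction's barrier with zero-point energy falls.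
B: Now the opening question on the lactone and the cyano enol aldehyde.
A: For the expulsion of methane and the departure of formyl cyanide, the two barriers, within 1.0 kcal/mol of each other in electronic energy, lie 2.3 kcal/mol apart in free energy (low modes after Grimme, 1 M), the second reaction's the higher.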